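In the reaction `C[C:9]1=[C:7](C)N1.C[CH2:4]C>>C[C:9]1([CH:4](C)C)N[CH:7]1C`, a methyl group sits on each of the doubly bonded ring carbons C9 and C7, and two methyl groups sit on C4, the central carbon of propane. A carbon-carbon bond forms, a carbon-hydrogen bond forms, a carbon-hydrogen bond breaks and a carbon-carbon double bond becomes a single bond: this step and the other members of its class, steps that start from two molecules, taken from a public data set and computed anew, share this pattern of bonds. In the steps of one class the same bonds change and the same ones share an atom; the members have at most 10 non-hydrogen atoms. One reactant is an azirine: a three-membered ring of C7, C9 and a nitrogen atom that carries one hydrogen and is bonded to both ring carbons. The double bond C9-C7 lies inside this ring, so each of its carbons is a neighbour of the nitrogen. The other reactant is propane, a saturated chain of three carbons, in which C4 bears two hydrogens; H4 is the one that reacts. C4-H4 breaks, and C7-H4 forms at one end of the double bond. C9-C4 forms at the other end, joining the propane carbon to the ring, and C9-C7 drops to a single bond. At the saddle point the reacting atoms C4, H4, C7 and C9 form a ring of four atoms. The product is an aziridine in which C9 bears a new isopropyl group, built from C4 and its two methyl groups, and C7 bears the former H4. Geometries from B3LYP-D3(BJ)/def2-SVP; on them electronic energies in the gas phase, barriers from the separated molecules. This step's barrier reads 69.1 kcal/mol at B3LYP/def2-SVP and 62.8 kcal/mol at B3LYP-D3(BJ)/def2-SVP, a move by -6.3 kcal/mol. Over 86 steps of the class, computed alike, that change has a median of -5.7 kcal/mol; its middle eight tenths run from -7.4 kcal/mol to -4.2 kcal/mol: this step lies inside that span. What carries over to a next step computed alike is the barrier at B3LYP/def2-SVP plus the class's median, with an allowance of 1.7 kcal/mol, as an estimate of the barrier at B3LYP-D3(BJ)/def2-SVP: of the steps counted, eight of ten or more bear that out. This step's own barriers, 69.1 kcal/mol at B3LYP/def2-SVP and 62.8 kcal/mol at B3LYP-D3(BJ)/def2-SVP, differ by 6.3 kcal/mol; once the median is added the distance is 0.6 kcal/mol (the sum: 63.4 kcal/mol): within the allowance. This step is itself among the 86 steps counted.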